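`CC(=O)[CH:8]=[N+:3]=[N-:9].Fc1c(F)c(F)c(C[C:6]#[CH:2])c(F)c1F`

The ring in which the bonds change has five atoms, C8, N3, N9, C6 and C2, and the reaction that assembles it is drawn as `CC(=O)[CH:8]=[N+:3]=[N-:9].Fc1c(F)c(F)c(C[C:6]#[CH:2])c(F)c1F>>CC(=O)[C@H:8]1[N:3]=[N:9][C:6](Cc2c(F)c(F)c(F)c(F)c2F)=[CH:2]1`. The step drawn here, read from left to right, is a 1,3-dipolar cycloaddition of a diazo compound to an alkyne.

The two partners bring different parts of that ring. The diazo compound supplies the chain C8, N3, N9, with the carbonyl group and a hydrogen on C8. The alkyne supplies C2 and C6: C2 is the terminal carbon with its hydrogen, and C6 carries the methylene group that links it to a benzene ring with five fluorine atoms. Two bonds form, C8-C2 and N9-C6. C8-N3 drops to a single bond. C2-C6, a triple bond on the left, stands as a double bond in the ring on the right. The carbonyl group stays outside the ring, on C8.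

All of this comes from the drawing, and it carries no energy. How high is the saddle point between the two sides? And what does that height mean: which number belongs to this one saddle point when the kind of energy is switched, and which when the same structures go to another level of theory?

From here on, unless the sentence names something else, read every energy as electronic energy at ωB97M-V/def2-TZVP on geometries from B3LYP-D3(BJ)/def2-SVP in the gas phase and every barrier as measured from the separated molecules. The saddle point carries a barrier of 17.1 kcal/mol above the separated molecules, in electronic energy at ωB97M-V/def2-TZVP//B3LYP-D3(BJ)/def2-SVP in the gas phase.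

The first term to enter is the zero-point energy, and the step then has a barrier of 18.2 kcal/mol above the separated molecules, in electronic energy with zero-point energy at ωB97M-V/def2-TZVP//B3LYP-D3(BJ)/def2-SVP in the gas phase. Next in line is enthalpy, with a barrier of 17.7 kcal/mol above the separated molecules, in enthalpy at ωB97M-V/def2-TZVP//B3LYP-D3(BJ)/def2-SVP in the gas phase. The free energy of activation is the difference in free energy between the transition state and the separated reactants in their standard state, at a stated temperature. For this saddle point the calculation arrives at a barrier of 31.6 kcal/mol above the separated molecules, in free energy (harmonic, 1 atm) at ωB97M-V/def2-TZVP//B3LYP-D3(BJ)/def2-SVP in the gas phase. A different treatment of the low modes brings a barrier of 32.5 kcal/mol above the separated molecules, in free energy (low modes after Grimme, 1 atm) at ωB97M-V/def2-TZVP//B3LYP-D3(BJ)/def2-SVP in the gas phase. The standard state is the remaining choice. On the harmonic footing it yields a barrier of 29.7 kcal/mol above the separated molecules, in free energy (harmonic, 1 M) at ωB97M-V/def2-TZVP//B3LYP-D3(BJ)/def2-SVP in the gas phase. With the other treatment of the low modes it yields a barrier of 30.6 kcal/mol above the separated molecules, in free energy (low modes after Grimme, 1 M) at ωB97M-V/def2-TZVP//B3LYP-D3(BJ)/def2-SVP in the gas phase.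

Now the method behind the energies is exchanged while the structures stay as they are. Keeping the structures of the saddle point and of the minima on both sides as B3LYP-D3(BJ)/def2-SVP gave them, the barrier in electronic energy above the separated molecules in the gas phase is 12.5 kcal/mol at B3LYP-D3(BJ)/def2-SVP, 19.7 kcal/mol at B3LYP/6-31G(d), 14.9 kcal/mol at M06-2X/6-31G(d), 20.2 kcal/mol at ωB97X-D/def2-TZVP and 17.1 kcal/mol at ωB97M-V/def2-TZVP. Against the level of the geometries, from B3LYP-D3(BJ)/def2-SVP to B3LYP/6-31G(d)//B3LYP-D3(BJ)/def2-SVP the barrier, counted from the separated molecules, rises by 7.2 kcal/mol; both barriers are in electronic energy in the gas phase. In the same comparison, from B3LYP-D3(BJ)/def2-SVP to M06-2X/6-31G(d)//B3LYP-D3(BJ)/def2-SVP the barrier, counted from the separated molecules, rises by 2.4 kcal/mol; both barriers are in electronic energy in the gas phase. Likewise, from B3LYP-D3(BJ)/def2-SVP to ωB97X-D/def2-TZVP//B3LYP-D3(BJ)/def2-SVP the barrier, counted from the separated molecules, rises by 7.7 kcal/mol; both barriers are in electronic energy in the gas phase.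

Where does the step lead? Beyond the saddle point the path goes on to the ring of `CC(=O)[C@@H]1C=C(Cc2c(F)c(F)c(F)c(F)c2F)N=N1`. The path closes with a reaction energy that comes to -39.7 kcal/mol between the minima at the two ends of the path, in electronic energy at B3LYP-D3(BJ)/def2-SVP in the gas phase. The step has a reaction energy that comes to -44.8 kcal/mol between the minima at the two ends of the path, in electronic energy at ωB97M-V/def2-TZVP//B3LYP-D3(BJ)/def2-SVP in the gas phase.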